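`O=[C:9]=[C:8](Cl)Cl.CC(C)([Si](C)(C)C)[C:1]#[CH:7]`

Two chlorine atoms sit on C8 of the ketene `O=[C:9]=[C:8](Cl)Cl`, and C9 beside it carries the oxygen. On the alkyne `CC(C)([Si](C)(C)C)[C:1]#[CH:7]`, C7 is the end carbon with its hydrogen, while C1 carries a quaternary carbon that holds two methyl groups and a trimethylsilyl group. The cyclobutenone on the product side is `CC(C)([Si](C)(C)C)[C:1]1=[CH:7][C:9](=O)[C:8]1(Cl)Cl`. As drawn, from left to right, this step is a [2+2] cycloaddition of a ketene with an alkyne to a cyclobutenone.

Two molecules stand on the left and one stands on the right. The product holds a four-membered ring. Two bonds form: C8-C1 joins the dichlorinated carbon to the substituted alkyne carbon, and C9-C7 joins the carbonyl carbon to the end carbon of the alkyne. As drawn, no bond breaks outright. C8-C9 drops to a single bond: on the left it is the carbon-carbon double bond of the ketene, and on the right it is a ring bond. The triple bond C7-C1 of the alkyne appears in the product as the ring's only carbon-carbon double bond. C9 starts with two double bonds, one of them to C8, and ends with one, the carbonyl. C8 ends as a saturated ring carbon with both chlorines on it, directly beside the carbon that bears the quaternary substituent. The silicon is attached to that quaternary carbon and not to C1 itself. The hydrogen on C7 ends on a carbon of the ring double bond, next to the carbonyl carbon.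

Energies, geometries and harmonic frequencies alike come from B3LYP-D3(BJ)/def2-SVP, gas phase; in this class two molecules become one; a reaction energy here is the product side's energy less the reactant side's, taken between the separate, relaxed molecules of the two sides; free energies are for ideal gases at 298.15 K, each species at 1 atm; the entropy term of a correction is minus that temperature times the change of entropy, so a loss of entropy gives it a plus sign. In electronic energy the reaction energy is -62.6 kcal/mol, in free energy -44.0 kcal/mol: this step's correction comes to +18.6 kcal/mol. The entropy term alone comes to +15.6 kcal/mol: the product is one molecule where two moved and turned freely, and that motion is now vibration; beside the entropy term stands +3.0 kcal/mol of zero-point energy and thermal enthalpy. Whatever the class, over 30,148 computed steps in which two molecules become one, the largest with 28 non-hydrogen atoms, +18.1 kcal/mol is the median correction, and from +16.0 kcal/mol to +19.8 kcal/mol lie four in five; for a similar step of a class not counted here the rule by the count of molecules says: add 18.1 kcal/mol to its electronic reaction energy; margin 2.1 kcal/mol. That margin comes from the classes counted, most of them cycloadditions, and does not hold for every class: many steps that join two molecules add only about 15 kcal/mol. The 108 steps counted for this class have their median correction at +16.4 kcal/mol, and four in five of the corrections lie between +15.1 kcal/mol and +18.1 kcal/mol; this step lies over that range. On a further step of the class the estimate of the reaction energy in free energy is its electronic reaction energy plus 16.4 kcal/mol, with a margin of 1.7 kcal/mol (how far that range reaches from its median: at least four in five of the counted steps stay within that margin); both margins are on the correction between the two kinds of energy, neither on the level's own error. Here the rule by the count of molecules yields -44.5 kcal/mol and the calculation -44.0 kcal/mol: a gap of 0.5 kcal/mol, inside that rule's margin of 2.1 kcal/mol. With the class's median instead, -62.6 kcal/mol plus 16.4 kcal/mol makes -46.2 kcal/mol, 2.2 kcal/mol away from the computed -44.0 kcal/mol, outside the class's margin of 1.7 kcal/mol; the nearer estimate is the one by the count of molecules.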